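`O=C[C:7]1=[C:1](c2ccccc2)[CH2:6][S:4](=O)(=O)[CH2:5]1`

The formyl group sits on C7 and the phenyl ring on C1, the two carbons joined by the ring double bond. Next to that pair stand two methylene carbons, C5 beside C7 and C6 beside C1, and both are bonded to S4, the sulfur of the sulfone group, which carries two oxygens. The drawn ring of the reactant has five members. The reaction as drawn is `O=C[C:7]1=[C:1](c2ccccc2)[CH2:6][S:4](=O)(=O)[CH2:5]1>>O=C[C:7]([C:1](c1ccccc1)=[CH2:6])=[CH2:5].O=[S:4]=O`.

What leaves the ring? Reading across the arrow, the sulfur and its two oxygens come away as one unit, sulfur dioxide, `O=[S:4]=O`, and every carbon stays on the other side. Two bonds at S4 have to go for that: C6-S4 breaks and C5-S4 breaks, in the same step. This is a cheletropic extrusion, in which one atom, S4, gives up both of its bonds to the carbon chain.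

What becomes of the four carbons left behind? They remain a chain, running C5, C7, C1, C6. C6-C1 rises to a double bond and C7-C5 rises to a double bond, and C1-C7 drops to a single bond. The open product `C=C(C=O)C(=C)c1ccccc1` is a diene.

Where do the two groups end up? The formyl group stays on C7 and the phenyl ring stays on C1, so both stand on the inner carbons of the diene, and C5 and C6 become its terminal methylene groups. The carbon-oxygen double bond of the formyl group and the bonds of the phenyl ring are the same on both sides of the arrow.

How many bonds change in this one step? Five do: two carbon-sulfur bonds break, and three carbon-carbon bonds change order.

No structure was relaxed in a solvent: each number there rests on single points at the gas-phase geometries and is set against the gas phase; energies are electronic, at B3LYP-D3(BJ)/def2-SVP, the barrier counted from the minimum at the reactant end of the path; 0.5 kcal/mol or less counts as about the same.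

For this ring opening the calculation finds a barrier of 21.3 kcal/mol in the gas phase.

In acetonitrile the conductor-like model raises the barrier by 2.7 kcal/mol and SMD raises it by 3.1 kcal/mol. In toluene the conductor-like model raises the barrier by 1.6 kcal/mol and SMD raises it by 1.9 kcal/mol. Acetonitrile leaves the barrier 1.1 kcal/mol above where toluene leaves it, both in the conductor-like model.

By charge is meant the IAO charge. The labelled atoms are the sulfur S4, the methylene carbons C5 and C6, and the ring carbons C7 and C1; at them C6-S4 and C5-S4 break, C6-C1 and C7-C5 rise to double bonds, and C1-C7 drops to a single bond.

Signs aside, the labelled atoms bear 0.69 e less charge at the transition state than at the reactant end of the path. Take 100 steps computed alike whose labelled atoms bear over 0.10 e less charge, signs aside, at the transition state: acetonitrile in the conductor-like model lowers the barrier in 31 of them, leaves it about the same in 35 and raises it in 34; this step is among the 34 with the higher barrier; in SMD acetonitrile raises this step's barrier. On the same geometries the more reliable ωB97M-V/def2-TZVP gives this step a gas-phase barrier of 35.5 kcal/mol.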